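Notes to self on the acyl shift with ring closure in `CC(=O)NNC=O`. The forecaster had the two drawn structures, the bonds that change, the method and the medium. It had no geometry of the saddle point, no energy, no bond order. What can be read off the drawing is quickly said. In `C[C:4](=O)[NH:1]N[CH:3]=[O:7]` the acetyl carbon C4 sits on N1, and the formyl group made of C3 and O7 hangs on the neighbouring nitrogen. In `C[C:4](=O)[O:7][CH:3]1N[NH:1]1` the acetyl group is attached through O7, and a three-membered ring of C3 and the two nitrogens has appeared. The changes are these: N1-C3 forms, C4-O7 forms, N1-C4 breaks. The formyl bond C3-O7 drops to a single bond. The reacting atoms N1, C4, O7 and C3 make up a ring of four atoms at the transition state.

Now the forecaster's reasoning. The forecaster reasoned that the product gives up the amide-type link at N1 and the formyl double bond, and that the new ester would not repay the cost of the small ring. It therefore expected a product much above the reactant in energy. From that the forecaster inferred that the transition state should be late. The two forming bonds were expected to be already fairly short there, though still longer than in the product. On the barrier, the forecaster argued that a four-centre transfer of a carbonyl carbon should be intrinsically poor, since the acetyl carbon would have to keep partial bonds to both N1 and O7 while N1 would bend toward C3. It expected a very high barrier.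

On to the calculation, geometry to begin with. The optimised saddle point has a single imaginary frequency of 407i cm-1, and in it the ring-closing contact comes out as an N1-C3 distance of 1.49 Å at the transition state. The forecast of 1.85 Å for N1-C3 was 0.36 Å too long. For reference, the finished ring bond has an N1-C3 distance of 1.42 Å at the product end of the path. The acyl-accepting contact is the other forming bond, and here the structure shows a C4-O7 distance of 1.89 Å at the transition state. On that length, the forecast of 1.80 Å for C4-O7 was 0.09 Å too short, which counts as a hit. The bond that has to go, N1-C4, starts with an N1-C4 distance of 1.40 Å at the reactant end of the path and stands at an N1-C4 distance of 1.75 Å at the transition state.

How far has each bond come in terms of bond order? A convention I need for this: bond orders are Wiberg bond orders in the IAO basis and charges are IAO charges, at B3LYP-D3(BJ)/def2-SVP. By that measure N1-C3 has covered 81% of the way to its product bond order at the transition state, and C4-O7 has covered 35% of the way to its product bond order. For the breaking bond, N1-C4 has covered 50% of the way to its product bond order. Worth noting for the motion over the top: C4-O7 makes up 51% of the stretching of the three forming and breaking bonds in the imaginary mode, while N1-C3 makes up 7% of the stretching of the three forming and breaking bonds in the imaginary mode. As an overall figure, on average the three forming and breaking bonds stand at 55% of their change in bond order at the transition state. That leads to the place of the saddle point on the path: the blind forecast that the transition state would be late does not hold: this is a central transition state.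

Energies come at the end. The convention: what follows is electronic energy at ωB97M-V/def2-TZVP on geometries from B3LYP-D3(BJ)/def2-SVP in the gas phase wherever nothing else is named, with each barrier counted from the minimum at the reactant end of the path. Between the two minima the calculation finds a 29.0 kcal/mol reaction energy in electronic energy between the minima at the two ends of the path at ωB97M-V/def2-TZVP//B3LYP-D3(BJ)/def2-SVP in the gas phase. The climb to the saddle point comes out as a barrier of 71.4 kcal/mol in electronic energy above the minimum at the reactant end of the path at ωB97M-V/def2-TZVP//B3LYP-D3(BJ)/def2-SVP in the gas phase. The blind forecast of 68.0 kcal/mol for the barrier in electronic energy above the minimum at the reactant end of the path at ωB97M-V/def2-TZVP//B3LYP-D3(BJ)/def2-SVP in the gas phase was 3.4 kcal/mol too low.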